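In `C#C[C@@H:7]([CH:2]=[CH2:5])[CH2:4][CH:9]=[CH2:3]` the carbon C7 bears an ethynyl group, a vinyl group made of C2 and C5, and the methylene C4 of an allyl group that runs on through C9 to the terminal methylene C3. The six carbons can close a ring, and the product `C#C/[CH:7]=[CH:2]\[CH2:5][CH2:3][CH:9]=[CH2:4]` shows what must happen. C5-C3 forms and C7-C4 breaks. C2-C7 rises to a double bond, and so does C4-C9. C5-C2 drops to a single bond, and so does C9-C3. The transition state is a ring of six atoms in a chair shape.

The forecaster reasoned that C7 would take on radical-like character as its bond to C4 loosens. It reasoned that the ethynyl group should spread that character out, so the barrier was expected below that of the unsubstituted parent diene. The forecaster thought that a pseudoaxial ethynyl group would take back a part of this benefit. For the reaction energy, the forecaster argued that the parent rearrangement should be thermoneutral, and that the new double bond next to the alkyne should stabilize the product. The cis geometry was expected to temper that gain.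

For the energies, the level is ωB97M-V/def2-TZVP//B3LYP-D3(BJ)/def2-SVP in the gas phase and the energies are given in electronic energy, unless something else is named; a barrier is counted from the reactant at its lowest located minimum. The calculation gives a 35.9 kcal/mol barrier in electronic energy above the reactant at its lowest located minimum at ωB97M-V/def2-TZVP//B3LYP-D3(BJ)/def2-SVP in the gas phase. On the barrier, the blind forecast of 31.0 kcal/mol for the barrier in electronic energy above the reactant at its lowest located minimum at ωB97M-V/def2-TZVP//B3LYP-D3(BJ)/def2-SVP in the gas phase came out 4.9 kcal/mol too low. On the reaction energy, the blind forecast of -5.0 kcal/mol for the reaction energy in electronic energy between the separate, relaxed molecules of the two sides at ωB97M-V/def2-TZVP//B3LYP-D3(BJ)/def2-SVP in the gas phase came out 1.0 kcal/mol too low, which counts as a hit.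

The same saddle point can be quoted in other kinds of energy. According to the calculation, going from electronic energy to electronic energy with zero-point energy moves the barrier, counted from the reactant at its lowest located minimum, by 0.7 kcal/mol, which counts as about the same. Next, going from electronic energy to enthalpy lowers the barrier, counted from the reactant at its lowest located minimum, by 1.4 kcal/mol. The free energy of activation is the difference in free energy between the transition state and the reactant, with thermal and entropic terms included. The calculation gives a 36.6 kcal/mol barrier in free energy (harmonic, 1 atm) above the reactant at its lowest located minimum at ωB97M-V/def2-TZVP//B3LYP-D3(BJ)/def2-SVP in the gas phase. With the other treatment of the low modes it gives a 36.2 kcal/mol barrier in free energy (low modes after Grimme, 1 atm) above the reactant at its lowest located minimum at ωB97M-V/def2-TZVP//B3LYP-D3(BJ)/def2-SVP in the gas phase. At the other standard state the calculation gives a 36.2 kcal/mol barrier in free energy (low modes after Grimme, 1 M) above the reactant at its lowest located minimum at ωB97M-V/def2-TZVP//B3LYP-D3(BJ)/def2-SVP in the gas phase.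

Other levels can be applied as well, and on this one geometry the barrier in electronic energy above the reactant at its lowest located minimum in the gas phase comes to 28.5 kcal/mol at B3LYP-D3(BJ)/def2-SVP, 30.7 kcal/mol at B3LYP/6-31G(d), 33.0 kcal/mol at M06-2X/6-311+G(d,p), 36.1 kcal/mol at ωB97X-D/def2-SVP and 35.9 kcal/mol at ωB97M-V/def2-TZVP. For the continuum solvents the calculation finds that going from the gas phase to the SMD (solvation model based on density) continuum model of toluene at B3LYP-D3(BJ)/def2-SVP, in electronic energy, moves the barrier by 0.3 kcal/mol, which counts as about the same, and that going from the gas phase to the SMD (solvation model based on density) continuum model of acetonitrile at B3LYP-D3(BJ)/def2-SVP, in electronic energy, moves the barrier by 0.2 kcal/mol, which counts as about the same.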